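The step as drawn is `C[N:6](C)[C:2](=[O:4])[C:5](O)=[CH2:3]>>C[N:6](C)[CH2:3][C:5](O)=[C:2]=[O:4]`, with two methyl groups on N6 and a hydroxy group on C5. A class means here the same pattern of bonds that form, break or change their order, between the same elements; its members are steps of two public data sets, computed anew.

What is the reactant? The molecule `[CH2:3]=[C:5](O)[C:2](=[O:4])[N:6](C)C` is a tertiary amide. C2 is its carbonyl carbon, double-bonded to O4 and single-bonded to N6 and to C5. C5 carries the hydroxy group and is double-bonded to C3, a methylene end with two hydrogens. The same molecule is therefore also an enol, and its hydroxy-bearing carbon is attached directly to the amide carbonyl. Neither side of the reaction contains a ring as drawn.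

Which bonds change? The three carbons C2, C5 and C3 form a chain, and the dimethylamino group passes from one end of that chain to the other. The bond N6-C3 forms and the bond N6-C2 breaks. In the same step, C5-C3 drops to a single bond and C2-C5 rises to a double bond. C2-O4 is drawn as a double bond on both sides of the arrow. Every hydrogen stays on the atom that bears it in the reactant.

What is new in the product? The molecule `C[N:6](C)[CH2:3][C:5](O)=[C:2]=[O:4]` is a ketene: C2 now bears only O4 and C5, with a double bond to each. N6 has become an amine nitrogen on the methylene carbon C3.

Which atoms form the ring at the saddle point? Four of the five labelled atoms do: N6, C2, C5 and C3. O4 stands outside that ring, and so does the bond C2-O4.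

Electronic energies in the gas phase, barriers from the minimum at the reactant end of the path; both levels on geometries from B3LYP-D3(BJ)/def2-SVP. At B3LYP/def2-SVP this step's barrier is 67.1 kcal/mol, at B3LYP-D3(BJ)/def2-SVP 66.5 kcal/mol: a move by -0.6 kcal/mol. That move has a median of -0.4 kcal/mol in its class (181 steps computed alike) and runs from -1.1 kcal/mol to +0.1 kcal/mol in eight of ten: this step lies inside that span. Between B3LYP/def2-SVP and B3LYP-D3(BJ)/def2-SVP the class's median move is small, -0.4 kcal/mol: on a next step of this class computed alike it is the allowance that counts: 0.7 kcal/mol around the barrier at B3LYP/def2-SVP with the median added, as in eight of ten or more of these steps. For this step too the sum came within the allowance: 66.7 kcal/mol, 0.2 kcal/mol from its barrier at B3LYP-D3(BJ)/def2-SVP; without the median added the miss is 0.6 kcal/mol; this step is one of the 181 steps counted.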